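We have two bonds to make in `C[C:6]#[N+:9][O-:3].C[C:7](C)=[S:2]>>C[C:6]1=[N:9][O:3][C:7](C)(C)[S:2]1`: C6-S2 and O3-C7. Let us read the board slowly. On the left, C6 carries a methyl group and is triply bonded to N9, and N9 carries O3. N9 has a formal plus and O3 a formal minus. In the second molecule, C7 carries two methyl groups and is doubly bonded to S2. On the right, the formal charges are gone. C6 still has its methyl group and now holds S2, while C7 holds O3, S2 and both of its methyl groups. S2-C7 drops to a single bond, and C6-N9 is drawn double. Nothing leaves either molecule.

The step drawn here, read from left to right, is a 1,3-dipolar cycloaddition of a nitrile oxide to a thiocarbonyl group.

At the saddle point the reacting atoms form a ring of five atoms. That saddle point and the minima on both sides are optimised at B3LYP-D3(BJ)/def2-SVP, and every other level is a single point on those geometries. So we have questions for the board. How high is the barrier at each level? What does each change of level do to it? And what happens to the count when we start from the complex of the two partners?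

Unless something else is named, barriers are counted from the separated molecules and given in electronic energy, in the gas phase, at B3LYP-D3(BJ)/def2-SVP.

We take the shifts ahead of the barriers, and we begin with the dispersion term: at B3LYP-D3(BJ)/def2-SVP, in electronic energy, the D3(BJ) dispersion term lowers the barrier, counted from the separated molecules, by 6.1 kcal/mol. Then we change functional and basis set at once: from B3LYP-D3(BJ)/def2-SVP to ωB97M-V/def2-TZVP//B3LYP-D3(BJ)/def2-SVP the barrier, counted from the separated molecules, rises by 3.5 kcal/mol; both barriers are in electronic energy in the gas phase.

Now the barriers themselves, in the same order. Level after level on the same structures (the saddle point and the minima on both sides, from B3LYP-D3(BJ)/def2-SVP), the barrier in electronic energy above the separated molecules in the gas phase reads 0.2 kcal/mol at B3LYP-D3(BJ)/def2-SVP, 6.3 kcal/mol at B3LYP/def2-SVP and 3.7 kcal/mol at ωB97M-V/def2-TZVP.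

The two ends of the step have their own entries. Starting again from the level of the geometry, the calculation finds a reaction energy of -40.7 kcal/mol between the separate, relaxed molecules of the two sides, in electronic energy at B3LYP-D3(BJ)/def2-SVP in the gas phase. Next in line stands a reaction energy of -34.2 kcal/mol between the separate, relaxed molecules of the two sides, in electronic energy at B3LYP/def2-SVP//B3LYP-D3(BJ)/def2-SVP in the gas phase. The last entry on our board is a reaction energy of -47.6 kcal/mol between the separate, relaxed molecules of the two sides, in electronic energy at ωB97M-V/def2-TZVP//B3LYP-D3(BJ)/def2-SVP in the gas phase.

That leaves the starting point of the count. We turn to the two partners in contact, and for this saddle point the calculation yields a barrier of 9.3 kcal/mol above the complex of the two partners, in electronic energy at B3LYP-D3(BJ)/def2-SVP in the gas phase. Counted from the complex of the two partners the barrier in electronic energy at B3LYP-D3(BJ)/def2-SVP in the gas phase is 9.1 kcal/mol higher than counted from the separated molecules. Keep basis-set superposition in mind: with a double-zeta basis, partners that sit close use each other's basis functions, so the complex and the saddle point both come out a few kcal/mol too low relative to the separated molecules.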